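On seeing `C/[C:6](c1c(F)c(F)c(F)c(F)c1F)=[S+:1]\[O-:8].C[C:4]#[C:7]Br>>C[C@@:6]1(c2c(F)c(F)c(F)c(F)c2F)[S:1][O:8][C:4](C)=[C:7]1Br`, the forecaster thought that C6 and O8 would be the two ends of a three-atom unit adding across the triple bond. The step drawn here, read from left to right, is a 1,3-dipolar cycloaddition of a sulfine (a thiocarbonyl oxide) to an alkyne. Partner A is `C/[C:6](=[S+:1]\[O-:8])c1c(F)c(F)c(F)c(F)c1F`, which bears S1, C6 and O8, and partner B is `C[C:4]#[C:7]Br`, which bears C4 and C7.

I read the drawing before anything else. S1 sits between C6 and O8. S1 bears the formal positive charge and O8 the formal negative one. C6 carries a methyl group and a pentafluorophenyl ring. On the other molecule, C7 carries bromine and C4 carries a methyl group. Two bonds form: C6-C7 and O8-C4. A five-membered ring closes through C6, S1, O8, C4 and C7. C6-S1 drops to a single bond. C7-C4 drops to a double bond. That much is certain from the structures, and I commit to it.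

Now the thinking that came from those structures alone. The forecaster reasoned that the methyl and pentafluorophenyl groups on C6 would keep C6-C7 somewhat long at the transition state. It reasoned that the small oxygen O8 would reach C4 at a comparable stage. The forecaster expected the two forming bonds to be similar in length, with C6-C7 slightly the longer. Then came the cost of the climb. The forecaster reasoned that bending the linear alkyne and twisting the sulfine would cost energy. It thought that neither partner would be strongly activated toward the other. From those two thoughts, the forecaster inferred a figure for the barrier. Last came the position of the saddle point. The forecaster reasoned that both bonds would be partly formed there. It concluded that the transition state would be central between reactants and product.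

Now I open the calculation, and I start with geometry. The optimised structure has C6-C7 at 2.29 Å at the transition state. The forecast of 2.20 Å for C6-C7 came out 0.09 Å too short, which counts as a hit. At the oxygen end I read O8-C4 at 2.16 Å. The forecast of 2.15 Å for O8-C4 came out 0.01 Å too short, which counts as a hit. The path ends at C6-C7 at 1.52 Å at the product end of the path and O8-C4 at 1.36 Å.

Lengths alone leave me short of a scale, so I need bond orders too. The charges are IAO charges and the bond orders are of Wiberg's kind, in the IAO basis, at B3LYP-D3(BJ)/def2-SVP. Of the two new contacts, the bond order of C6-C7 at the transition state, 0.30, and that of O8-C4, 0.28, are about the same. Beside them I find a C6-S1 bond order of 1.27 at the transition state, a C7-C4 bond order of 2.39 and an S1-O8 bond order of 1.16. Next I place the forming bonds on their own paths. C6-C7 stands at 30% of its change in bond order, and O8-C4 stands at 26% of its change in bond order. The two forming bonds have made 28% of their change in bond order on average, and I note a synchronicity of 0.93 at the transition state. The blind forecast that the transition state would be central does not hold: this is an early transition state.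

Charges next, each atom at both places. On O8 I read a charge of -0.78 e on O8 at the reactant end of the path and then a charge of -0.69 e on O8 at the transition state. On C4 I read a charge of -0.02 e on C4 at the reactant end of the path and then a charge of 0.06 e on C4 at the transition state. Between the two molecules I find a net charge of -0.02 e on partner A at the transition state and a net charge of 0.02 e on partner B at the transition state.

The frontier orbitals come now. The gap from the HOMO of partner A to the LUMO of partner B at B3LYP-D3(BJ)/def2-SVP, 7.0 eV, is larger than the gap from the HOMO of partner B to the LUMO of partner A at B3LYP-D3(BJ)/def2-SVP, 4.1 eV.

I am ready for energies. What follows is electronic energy at ωB97M-V/def2-TZVP on geometries from B3LYP-D3(BJ)/def2-SVP in the gas phase wherever nothing else is named, with each barrier counted from the separated molecules. I begin with the price of deforming the two molecules. The electronic distortion energy of partner A at B3LYP-D3(BJ)/def2-SVP in the gas phase, 13.9 kcal/mol, and that of partner B, 13.9 kcal/mol, are about the same. Against that price stands an electronic interaction energy of -16.1 kcal/mol between the two distorted partners at the transition state at B3LYP-D3(BJ)/def2-SVP in the gas phase. I look at the far end of the step before the climb. The whole step comes to a -53.6 kcal/mol reaction energy in electronic energy between the separate, relaxed molecules of the two sides at ωB97M-V/def2-TZVP//B3LYP-D3(BJ)/def2-SVP in the gas phase.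

Now the climb itself. One figure is an 11.8 kcal/mol barrier in electronic energy above the separated molecules at B3LYP-D3(BJ)/def2-SVP in the gas phase. The calculation gives as the second figure a 21.8 kcal/mol barrier in electronic energy above the separated molecules at ωB97M-V/def2-TZVP//B3LYP-D3(BJ)/def2-SVP in the gas phase. The blind forecast of 22.0 kcal/mol for the barrier in electronic energy above the separated molecules at ωB97M-V/def2-TZVP//B3LYP-D3(BJ)/def2-SVP in the gas phase came out 0.2 kcal/mol too high, which counts as a hit.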